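I look at the drawing: `n1ccc(CC[C@H]2C(=O)N(CC(N[C@@H](CC(=O)O)[C:6]#[CH:5])=O)CCC2)cc1N.C1C(CCCC1)[N:4]=[N+:9]=[N-:8]>>C1CC[C@H](C(=O)N1CC(=O)N[C@@H](CC(=O)O)[c:6]1[cH:5][n:4](C2CCCCC2)[n:9][n:8]1)CCc1ccnc(N)c1`. On the left stands the substrate with its terminal alkyne. C6 is triple-bonded to C5, C5 bears the hydrogen, and C6 bears the side arm. Beside it stands the cyclohexyl azide. Its three nitrogens run N4, N9, N8, and N4 carries the cyclohexyl ring. On the right I find C5-N4 as a new bond and C6-N8 as a new bond. N4 carries the cyclohexyl ring in the product too. I commit to that reading.

The reaction is a cycloaddition of an azide to a terminal alkyne that gives the 1,4-triazole.

I take the forecast next, and I keep it apart from the numbers. The forecaster was given the structures, the bonds that change, the method and the questions, but no number. The forecaster assumed an uncatalysed thermal step. It expected the azide to bend substantially from its linear form. It expected the alkyne to bend as well. The forecaster judged that this distortion would be the main cost of the barrier. It thought the groups on the propargylic carbon might lower the barrier very slightly. The forecaster argued that weak contacts with the large substrate might offset part of the cost. The forecaster guessed a barrier on those considerations.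

Then the two new bonds. The forecaster expected C6-N8 to be the shorter one at the transition state. It reasoned that N8 would be unhindered and would carry a large orbital coefficient. The forecaster reasoned that the cyclohexyl group would make approach to N4 somewhat harder. It expected C5-N4 to be the longer one.

Now I turn to the calculation.

The geometries and energies are those of OrbMol v2, a neural network potential. The potential imitates ωB97M-V with def2-TZVPD. Geometries and energies both include a correction from a small network trained on like steps at the potential's target DFT level. Gas-phase electronic energy is meant, counted from the separated molecules.

What does the whole step release? I note a reaction energy of -81.7 kcal/mol, between the isolated, relaxed molecules of both sides. How high is the climb? The calculation arrives at an activation barrier of 18.9 kcal/mol. The blind guess of 20.0 kcal/mol for the barrier ended up 1.1 kcal/mol too high. One initial conformer underlies the barrier.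

I move to the bonds. The charges and the Wiberg bond orders are those of GFN2-xTB. I go to the alkyne link and write down C5-C6 with a bond order of 2.59 in the transition structure. The azide chain gives N4-N9 with a bond order of 1.47 and N9-N8 with a bond order of 2.09. The new links give C5-N4 with a bond order of 0.26 and C6-N8 with a bond order of 0.26.

For scale I take the product side, with C5-N4 measuring 1.35 Å in the path's last minimum and a C6-N8 distance of 1.36 Å at the product end.

I return to the saddle point and settle one bond at a time. The optimised structure has a C5-N4 separation of 2.14 Å in the transition structure. The guess of 2.24 Å for C5-N4 proved 0.10 Å too long. The other new bond comes in at a C6-N8 distance of 2.16 Å at the transition state. The guess of 2.08 Å for C6-N8 proved 0.08 Å too short.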